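`CC(=O)N1[CH2:3][CH:2]=[C:4](C(=O)N(C)C)[CH2:1]1`

The ring nitrogen of the reactant carries an acetyl group and is bonded to C1 and C3, the two saturated ring carbons, which hold H1 and H3. C1 is joined to C4, which bears the dimethylamide group, while C3 is joined to C2, and C2 and C4 share the ring double bond. The reaction as drawn is `CC(=O)N1[CH2:3][CH:2]=[C:4](C(=O)N(C)C)[CH2:1]1>>CC(=O)n1[cH:3][cH:2][c:4](C(=O)N(C)C)[cH:1]1.[H][H]`. As drawn, from left to right, this step is a loss of dihydrogen from a five-membered ring (a 1,4-elimination across the ring). H3-C3 and C1-H1 break, H3-H1 forms, C3-C2 and C4-C1 each rise to a double bond, and C2-C4 drops to a single bond.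

The forecaster reasoned that the barrier would come from H3-C3 and C1-H1 stretching at once while H3-H1 would form only late. It expected the ring geometry to hold the two hydrogens apart. It also expected the new ring conjugation to help only near the product. For the reaction energy, the forecaster mistakenly reasoned that the exchange of bonds alone would roughly balance, though trading two C-H bonds for H-H and a π bond is normally well uphill. It expected the new ring conjugation to place the products below the reactant, and it thought the acetyl group on nitrogen would blunt that gain.

The first question for the calculation is the height of the climb. What follows is electronic energy at ωB97M-V/def2-TZVP on geometries from B3LYP-D3(BJ)/def2-SVP in the gas phase, with each barrier counted from the reactant at its lowest located minimum, wherever nothing else is named. The step has a barrier that comes to 59.5 kcal/mol above the reactant at its lowest located minimum, in electronic energy at ωB97M-V/def2-TZVP//B3LYP-D3(BJ)/def2-SVP in the gas phase. The blind forecast of 52.0 kcal/mol for the barrier in electronic energy above the reactant at its lowest located minimum at ωB97M-V/def2-TZVP//B3LYP-D3(BJ)/def2-SVP in the gas phase was 7.5 kcal/mol too low.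

The same saddle point can be quoted in other kinds of energy. With zero-point energy it shows a barrier that comes to 54.6 kcal/mol above the reactant at its lowest located minimum, in electronic energy with zero-point energy at ωB97M-V/def2-TZVP//B3LYP-D3(BJ)/def2-SVP in the gas phase. The enthalpy of activation is the enthalpy difference between the saddle point and the reactant, with thermal energy and the pressure-volume term included. In enthalpy the step has a barrier that comes to 54.1 kcal/mol above the reactant at its lowest located minimum, in enthalpy at ωB97M-V/def2-TZVP//B3LYP-D3(BJ)/def2-SVP in the gas phase. Harmonic free energy yields a barrier that comes to 55.3 kcal/mol above the reactant at its lowest located minimum, in free energy (harmonic, 1 atm) at ωB97M-V/def2-TZVP//B3LYP-D3(BJ)/def2-SVP in the gas phase. Treating the low modes after Grimme yields a barrier that comes to 55.1 kcal/mol above the reactant at its lowest located minimum, in free energy (low modes after Grimme, 1 atm) at ωB97M-V/def2-TZVP//B3LYP-D3(BJ)/def2-SVP in the gas phase. A molar standard state gives a barrier that comes to 55.3 kcal/mol above the reactant at its lowest located minimum, in free energy (harmonic, 1 M) at ωB97M-V/def2-TZVP//B3LYP-D3(BJ)/def2-SVP in the gas phase. With the low modes after Grimme, that standard state gives a barrier that comes to 55.1 kcal/mol above the reactant at its lowest located minimum, in free energy (low modes after Grimme, 1 M) at ωB97M-V/def2-TZVP//B3LYP-D3(BJ)/def2-SVP in the gas phase. The geometry's own level allows the same comparison. At B3LYP-D3(BJ)/def2-SVP in the gas phase, electronic energy with zero-point energy in place of electronic energy lowers the barrier, counted from the reactant at its lowest located minimum, by 4.9 kcal/mol. At B3LYP-D3(BJ)/def2-SVP in the gas phase, enthalpy in place of electronic energy lowers the barrier, counted from the reactant at its lowest located minimum, by 5.4 kcal/mol.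

The structures can also stay fixed while the level of theory changes. The barrier in electronic energy above the reactant at its lowest located minimum in the gas phase, always with the saddle point and the minima on both sides as optimised at B3LYP-D3(BJ)/def2-SVP, comes to 56.9 kcal/mol at B3LYP-D3(BJ)/def2-SVP, 61.0 kcal/mol at M06-2X/6-311+G(d,p), 61.8 kcal/mol at ωB97X-D/6-311+G(d,p), 61.3 kcal/mol at ωB97X-D/def2-TZVP and 59.5 kcal/mol at ωB97M-V/def2-TZVP. Three of these values can be read as shifts. Set against B3LYP-D3(BJ)/def2-SVP, M06-2X/6-311+G(d,p)//B3LYP-D3(BJ)/def2-SVP raises the barrier, counted from the reactant at its lowest located minimum, by 4.1 kcal/mol; both barriers are in electronic energy in the gas phase. Set against B3LYP-D3(BJ)/def2-SVP, ωB97X-D/6-311+G(d,p)//B3LYP-D3(BJ)/def2-SVP raises the barrier, counted from the reactant at its lowest located minimum, by 4.9 kcal/mol; both barriers are in electronic energy in the gas phase. Set against B3LYP-D3(BJ)/def2-SVP, ωB97X-D/def2-TZVP//B3LYP-D3(BJ)/def2-SVP raises the barrier, counted from the reactant at its lowest located minimum, by 4.4 kcal/mol; both barriers are in electronic energy in the gas phase.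

What remains is where the step leads. The path closes with a reaction energy that comes to 14.9 kcal/mol between the minima at the two ends of the path, in electronic energy at ωB97M-V/def2-TZVP//B3LYP-D3(BJ)/def2-SVP in the gas phase. The step also carries a reaction energy that comes to 12.9 kcal/mol between the minima at the two ends of the path, in electronic energy at B3LYP-D3(BJ)/def2-SVP in the gas phase. Its balance stands at a reaction energy that comes to 16.4 kcal/mol between the separate, relaxed molecules of the two sides, in electronic energy at ωB97M-V/def2-TZVP//B3LYP-D3(BJ)/def2-SVP in the gas phase. The blind forecast of -4.0 kcal/mol for the reaction energy in electronic energy between the separate, relaxed molecules of the two sides at ωB97M-V/def2-TZVP//B3LYP-D3(BJ)/def2-SVP in the gas phase was 20.4 kcal/mol too low.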